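Question: what is the barrier of the step `C/[CH:4]=[CH:2]\[CH:7]=[CH2:8].Fc1cc(F)cc([CH:6]=[O:3])c1>>C[C@@H:4]1[CH:2]=[CH:7][CH2:8][O:3][C@H:6]1c1cc(F)cc(F)c1`, and what does the quoted number depend on?

Two bonds have to be made, C4-C6 and C8-O3, and none has to be broken. C6-O3 drops to a single bond. C4-C2 and C7-C8 each drop to a single bond, and C2-C7 rises to a double bond. The new ring holds C4, C2, C7, C8, O3 and C6, six atoms, with the methyl group on C4 and the fluorinated benzene ring on C6. The step drawn here, read from left to right, is a hetero-Diels-Alder reaction of a diene with a heterodienophile. The transition state is endo, and its reacting atoms form a ring of six atoms.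

Three questions are open. How high does this saddle point lie above the starting molecules? How far does that figure move with the kind of energy? How far does it move with the level of theory and the medium?

Take one convention to begin with: here the level is ωB97M-V/def2-TZVP//B3LYP-D3(BJ)/def2-SVP in the gas phase, energies are told in electronic energy and a barrier is measured from the separated molecules, save where something else is named. The calculation gives this saddle point a 27.8 kcal/mol barrier at ωB97M-V/def2-TZVP//B3LYP-D3(BJ)/def2-SVP in the gas phase, in electronic energy, above the separated molecules.

Now the kind of energy, one step at a time, on this same saddle point. Zero-point energy brings a 29.8 kcal/mol barrier at ωB97M-V/def2-TZVP//B3LYP-D3(BJ)/def2-SVP in the gas phase, in electronic energy with zero-point energy, above the separated molecules. The next kind is enthalpy, with a 28.8 kcal/mol barrier at ωB97M-V/def2-TZVP//B3LYP-D3(BJ)/def2-SVP in the gas phase, in enthalpy, above the separated molecules. Free energy comes out as a 43.6 kcal/mol barrier at ωB97M-V/def2-TZVP//B3LYP-D3(BJ)/def2-SVP in the gas phase, in free energy (harmonic, 1 atm), above the separated molecules. A separate treatment of the low modes turns this into a 44.4 kcal/mol barrier at ωB97M-V/def2-TZVP//B3LYP-D3(BJ)/def2-SVP in the gas phase, in free energy (low modes after Grimme, 1 atm), above the separated molecules.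

The standard state of a free energy for dissolved species is the fixed concentration at which each of them is counted. On that footing the computed figure is a 41.7 kcal/mol barrier at ωB97M-V/def2-TZVP//B3LYP-D3(BJ)/def2-SVP in the gas phase, in free energy (harmonic, 1 M), above the separated molecules. The companion figure for the low modes is a 42.5 kcal/mol barrier at ωB97M-V/def2-TZVP//B3LYP-D3(BJ)/def2-SVP in the gas phase, in free energy (low modes after Grimme, 1 M), above the separated molecules.

The second question concerns the level of theory, on unchanged structures. Level after level on the same structures (the saddle point and the minima on both sides, from B3LYP-D3(BJ)/def2-SVP), the barrier in electronic energy above the separated molecules in the gas phase reads 23.2 kcal/mol at B3LYP-D3(BJ)/def2-SVP, 33.3 kcal/mol at B3LYP/6-31G(d), 24.1 kcal/mol at M06-2X/6-31G(d), 28.0 kcal/mol at ωB97X-D/6-311+G(d,p) and 27.8 kcal/mol at ωB97M-V/def2-TZVP. Each of these can be set beside the value from the level that produced the geometry. To begin, set against B3LYP-D3(BJ)/def2-SVP, B3LYP/6-31G(d)//B3LYP-D3(BJ)/def2-SVP raises the barrier, counted from the separated molecules, by 10.1 kcal/mol; both barriers are in electronic energy in the gas phase. Next, set against B3LYP-D3(BJ)/def2-SVP, M06-2X/6-31G(d)//B3LYP-D3(BJ)/def2-SVP moves the barrier, counted from the separated molecules, by 0.9 kcal/mol: the two values count as about the same; both barriers are in electronic energy in the gas phase. Then, set against B3LYP-D3(BJ)/def2-SVP, ωB97X-D/6-311+G(d,p)//B3LYP-D3(BJ)/def2-SVP raises the barrier, counted from the separated molecules, by 4.8 kcal/mol; both barriers are in electronic energy in the gas phase.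

The medium remains, and two solvents are on hand, each with two continuum models. For the first solvent, at B3LYP-D3(BJ)/def2-SVP, in electronic energy, a conductor-like polarizable continuum model of acetonitrile in place of the gas phase raises the barrier, counted from the separated molecules, by 1.4 kcal/mol. With its second model, at B3LYP-D3(BJ)/def2-SVP, in electronic energy, the SMD (solvation model based on density) continuum model of acetonitrile in place of the gas phase raises the barrier, counted from the separated molecules, by 1.4 kcal/mol. Turning to the other solvent, at B3LYP-D3(BJ)/def2-SVP, in electronic energy, a conductor-like polarizable continuum model of toluene in place of the gas phase moves the barrier, counted from the separated molecules, by 0.8 kcal/mol: the two values count as about the same. With its second model, at B3LYP-D3(BJ)/def2-SVP, in electronic energy, the SMD (solvation model based on density) continuum model of toluene in place of the gas phase raises the barrier, counted from the separated molecules, by 1.2 kcal/mol.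

The step has a reaction energy of -16.9 kcal/mol at B3LYP-D3(BJ)/def2-SVP in the gas phase, in electronic energy, between the minima at the two ends of the path. It also has a reaction energy of -21.0 kcal/mol at ωB97M-V/def2-TZVP//B3LYP-D3(BJ)/def2-SVP in the gas phase, in electronic energy, between the minima at the two ends of the path.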